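`CO[C:1]1=[CH:5][CH:8]=[CH:6][C@@H:3]1[SiH3:2]>>CO[C@@:1]1([SiH3:2])[CH:5]=[CH:8][CH:6]=[CH:3]1`

`C1COC([C:1]2=[CH:5][CH:8]=[CH:6][C@H:3]2[SiH3:2])O1>>C1COC([C@@:1]2([SiH3:2])[CH:3]=[CH:6][CH:8]=[CH:5]2)O1`

The two reactions drawn here belong to one class: read from left to right, each is a [1,5]-sigmatropic shift of a silyl group around a cyclopentadiene ring.

Both the methoxy member and the 1,3-dioxolan-2-yl member keep a five-membered carbon ring with two ring double bonds and a silyl group from reactant to product. In each reactant, C3 is the saturated ring carbon, bearing the silyl group and one hydrogen; its ring neighbour C1 carries the substituent and is doubly bonded to C5, and the other double bond joins C8 and C6. The bond changes are the same in both members: Si2-C1 forms and Si2-C3 breaks. In the ring, C1-C5 drops to a single bond, C8-C6 drops to a single bond, C3-C6 rises to a double bond and C5-C8 rises to a double bond. The one group that is changed stands on C1, an atom that gains a bond: in the methoxy member it is a methoxy group, attached through its oxygen; in the 1,3-dioxolan-2-yl member it is a saturated five-membered ring with two oxygen atoms, attached through the carbon between them. The products are cyclopentadienes in which C1 is the saturated ring carbon, bearing both the silyl group and the changed group, and C3 carries one hydrogen.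

One set of geometries, from B3LYP-D3(BJ)/def2-SVP, serves both kinds of energy, and the harmonic frequencies come from there too; the level and the medium stay the same throughout: B3LYP-D3(BJ)/def2-SVP, in the gas phase; the zero of both barriers is the reactant at its lowest located minimum; a gap is called only where it is larger than 1.0 kcal/mol; 298.15 K and 1 atm, ideal gas, are the conditions of the free energies.

For the methoxy member the barrier in electronic energy is 20.9 kcal/mol, for the 1,3-dioxolan-2-yl member it is 14.5 kcal/mol; between the two lies a gap of 6.4 kcal/mol, the 1,3-dioxolan-2-yl member being the lower.

In free energy the calculation gives 21.2 kcal/mol for the methoxy member and 15.3 kcal/mol for the 1,3-dioxolan-2-yl member: the two lie 5.9 kcal/mol apart, and the 1,3-dioxolan-2-yl member has the lower barrier.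

From electronic energy to free energy the methoxy member's barrier moves by +0.3 kcal/mol and the 1,3-dioxolan-2-yl member's by +0.8 kcal/mol; with its sign, as the 1,3-dioxolan-2-yl member's barrier less the methoxy member's, the gap reads -6.4 kcal/mol and then -5.9 kcal/mol: a move of 0.5 kcal/mol.

With 132 pairs of 107 reactions of this class counted, barriers move by 0.5 kcal/mol in the median, gaps by 0.3 kcal/mol, each taken without its sign; in eight of ten pairs the gap moves by 0.6 kcal/mol at most; 98 of the pairs have a gap that is called in electronic energy: in free energy the order is kept in 93 of these, turned round in none and too close to call in 5; the count holds this pair too.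

Where a further pair of the class comes in, the gap in electronic energy carries over to free energy as it is, within 0.6 kcal/mol in eight cases of ten; a single barrier moves further, though by less than twice as much: 0.5 kcal/mol in the median against 0.3 kcal/mol; these numbers are on the change of the kind of energy alone, not on how true the harmonic treatment is.

The gap of this pair moves by 0.5 kcal/mol, which lies within the 0.6 kcal/mol of eight in ten; and the order stands: the lower barrier is the 1,3-dioxolan-2-yl member's in electronic energy and in free energy.

How often such an estimate holds was counted on some computed cases of the class; for further cases it may hold less often.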